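Notes to self on the ring closure of `c1ccc([C:7]#[N+:6][CH2-:1])cc1` with `FC(F)(F)[C:4]#[CH:9]`, giving `FC(F)(F)[C:4]1=[CH:9][C:7](c2ccccc2)=[N:6][CH2:1]1`.

What the drawings show. In the three-atom partner, C7 carries the phenyl ring and is triply bonded to N6, which has the formal positive charge. C1 is a bare methylene end with the formal negative charge, attached to N6 only. In the alkyne, C4 carries the trifluoromethyl group and C9 carries just a hydrogen. The product is a five-membered ring with one nitrogen in it. The phenyl ring still sits on C7 and the trifluoromethyl group still sits on C4.

Bonds to keep track of. C7-C9 forms, joining the phenyl-bearing carbon to the unsubstituted alkyne carbon. C1-C4 forms, joining the methylene end to the carbon with the trifluoromethyl group. The triple bond of the alkyne is drawn as a double bond in the product, and so is the C7-N6 triple bond. The formal charges on N6 and C1 are gone in the product as drawn.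

Questions for the walk along the path. How many stages does the path have? Where along the bond changes does the transition state lie? Which of the two new bonds has come further there? How high is the barrier?

Conventions, so I do not mix things up when I reread this: bond orders are Wiberg bond orders in the IAO basis. Also, unless something else is named, an energy here is an electronic energy at B3LYP-D3(BJ)/def2-SVP in the gas phase, and a barrier is counted from the complex of the two partners.

On the number of stages, the path has a single stage.

Start at the reactant end. The things to look at are the two carbon-carbon gaps between the partners and the energy that goes with them. In the calculation, at 2% of the stretch of the path in which the bonds change the electronic energy at B3LYP-D3(BJ)/def2-SVP in the gas phase is 2.8 kcal/mol above the complex of the two partners, with C7-C9 at 2.71 Å (bond order 0.08), C1-C4 at 2.90 Å (0.06).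

Next thing to find is the top of the profile. Here the transition state comes at 26% of the stretch of the path in which the bonds change. At that spot, at 26% of the stretch of the path in which the bonds change the electronic energy at B3LYP-D3(BJ)/def2-SVP in the gas phase is 4.2 kcal/mol above the complex of the two partners, with C7-C9 at 2.51 Å (bond order 0.19), C1-C4 at 2.56 Å (0.16). As a label for its position, judged by how far the bond changes have come, the transition state is early.

Now the comparison of the two new bonds at the top: C7-C9 and C1-C4 are about equally far along at the transition state. Going on past the top, each bond has its own midpoint of change. The computed path has it that C7-C9 is half changed at 55% of the stretch of the path in which the bonds change, and C1-C4 is half changed at 52% of that stretch.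

Now the height of the climb. The path's own top corresponds to a barrier in electronic energy above the complex of the two partners at B3LYP-D3(BJ)/def2-SVP in the gas phase that comes to 4.2 kcal/mol. A single point on the same geometries yields a barrier in electronic energy above the complex of the two partners at ωB97M-V/def2-TZVP//B3LYP-D3(BJ)/def2-SVP in the gas phase that comes to 5.8 kcal/mol.

Last stop is the product end. Look at the two ring bonds that were gaps at the start, and at where the energy stands relative to the complex. For this end the calculation finds that at 98% of the stretch of the path in which the bonds change the electronic energy at B3LYP-D3(BJ)/def2-SVP in the gas phase is 62.9 kcal/mol below the complex of the two partners, with C7-C9 at 1.69 Å (bond order 0.99), C1-C4 at 1.53 Å (0.98).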